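Start with what sits at the reacting atoms in `C[Si](C)(C)[CH:1]=[N+:2]=[N-:3].C/[CH:6]=[CH:7]/C=O>>C[Si](C)(C)[C@@H:1]1[N:2]=[N:3][C@@H:7](C=O)[C@@H:6]1C`. As drawn, from left to right, this step is a 1,3-dipolar cycloaddition of a diazo compound to an alkene. One molecule is `C[Si](C)(C)[CH:1]=[N+:2]=[N-:3]`, a diazo compound in which the carbon C1 carries a trimethylsilyl group and one hydrogen. C1 is double-bonded to N2, which has the formal plus charge, and N2 is double-bonded to the terminal N3, which has the formal minus charge. That makes a chain of three reacting atoms, with silicon attached directly at the C1 end. The other molecule is `C/[CH:6]=[CH:7]/C=O`, an aldehyde with a carbon-carbon double bond between C6 and C7, drawn trans. C6 carries a methyl group and one hydrogen. C7 carries one hydrogen and the aldehyde group, so the carbonyl carbon is attached directly to C7 and stands outside the reacting atoms.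

Two bonds form: C1-C6 joins the silyl-bearing carbon to the methyl-bearing carbon, and N3-C7 joins the terminal nitrogen to the carbon with the aldehyde group. C1-N2 drops to a single bond. C6-C7 drops to a single bond. The link between N2 and N3 is drawn as a double bond on both sides of the arrow, and the product has formal charges on neither nitrogen. The product, `C[C@H:6]1[C@H:7](C=O)[N:3]=[N:2][C@H:1]1[Si](C)(C)C`, is a five-membered ring of C1, N2, N3, C7 and C6 with a nitrogen-nitrogen double bond in it. In that ring C1 bears the trimethylsilyl group, C6 the methyl group and C7 the aldehyde group, and each of these three carbons is a stereocentre as drawn.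

Barriers from the separated molecules, in electronic energy, in the gas phase, on geometries optimised at B3LYP-D3(BJ)/def2-SVP. The barrier of this step: 10.9 kcal/mol at B3LYP-D3(BJ)/def2-SVP; 15.6 kcal/mol at ωB97M-V/def2-TZVP; the move, +4.7 kcal/mol. That move has a median of +4.0 kcal/mol in its class (633 steps computed alike) and runs from +3.2 kcal/mol to +5.8 kcal/mol in eight of ten: this step lies inside that span. In eight of ten or more of these steps the class's median, added to the barrier at B3LYP-D3(BJ)/def2-SVP, gave the barrier at ωB97M-V/def2-TZVP to within 1.8 kcal/mol: on a next step of the class computed alike allow for that much. On this step itself 10.9 kcal/mol with the median added gives 14.9 kcal/mol, 0.7 kcal/mol from the 15.6 kcal/mol at ωB97M-V/def2-TZVP: within that allowance.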